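On the left of `C/[N:5]=[N+:8](\C)[N-:9]C(=O)C(F)(F)F.N#CC[CH:4]=[CH2:6]>>C[N:5]1[N:8](C)[N:9](C(=O)C(F)(F)F)[CH2:6][C@H:4]1CC#N`, the three nitrogens N5, N8 and N9 form a chain. A methyl group sits on N5, which is joined to N8 by a double bond. Another methyl group sits on N8, which bears the formal positive charge. N9 bears the formal negative charge and a trifluoroacetyl group. In the other partner, C4 carries the cyanomethyl group, and C6 is the methylene end of the double bond. The cyano group stands apart from the atoms that react, separated from C4 by a methylene group.

The step drawn here, read from left to right, is a 1,3-dipolar cycloaddition of an azimine to an alkene.

Two bonds form, N5-C4 and N9-C6, and they close a ring of five atoms: N5, N8, N9, C6 and C4. N5-N8 drops to a single bond, and C4-C6 drops to a single bond. On the right of the drawing, N8 and its methyl group stand between N5 and N9 in the ring. N5 keeps its methyl group, N9 keeps the trifluoroacetyl group, C4 keeps the cyanomethyl group, and C6 is now a ring methylene. The product as drawn carries no formal charges. The path treated here is the exo path, with cyanomethyl as the reference group.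

What follows is electronic energy at B3LYP-D3(BJ)/def2-SVP in the gas phase wherever nothing else is named, with each barrier counted from the complex of the two partners. Throughout, the bond orders are of Wiberg's kind, in the IAO basis.

The atoms to look at are N5 with C4, and N9 with C6. At 24% of the stretch of the path in which the bonds change the electronic energy at B3LYP-D3(BJ)/def2-SVP in the gas phase is 7.7 kcal/mol above the complex of the two partners, with N5-C4 at 2.45 Å (bond order 0.13), N9-C6 at 2.43 Å (0.12).

Where does the transition state lie? The transition state comes at 53% of the stretch of the path in which the bonds change.

How high does it stand? The calculation gives a barrier in electronic energy above the complex of the two partners at B3LYP-D3(BJ)/def2-SVP in the gas phase that comes to 12.4 kcal/mol, and alongside it a barrier in electronic energy above the complex of the two partners at ωB97M-V/def2-TZVP//B3LYP-D3(BJ)/def2-SVP in the gas phase that comes to 16.3 kcal/mol.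

What lengths and bond orders do N5-C4 and N9-C6 have around that saddle point? At 53% of the stretch of the path in which the bonds change the electronic energy at B3LYP-D3(BJ)/def2-SVP in the gas phase is 12.4 kcal/mol above the complex of the two partners, with N5-C4 at 2.13 Å (bond order 0.40), N9-C6 at 2.09 Å (0.38). Judged by how far the bond changes have come, the transition state is early. Along the path the bonds change in one stage.

N5-C4 and N9-C6 remain the bonds to look at. At 76% of the stretch of the path in which the bonds change the electronic energy at B3LYP-D3(BJ)/def2-SVP in the gas phase is 3.7 kcal/mol above the complex of the two partners, with N5-C4 at 1.87 Å (bond order 0.72), N9-C6 at 1.80 Å (0.71). The point at 76% of that stretch is not the path's end: its energy stands 35.6 kcal/mol above the minimum at the product end of the path. The step as a whole has a -31.9 kcal/mol reaction energy in electronic energy between the minima at the two ends of the path at B3LYP-D3(BJ)/def2-SVP in the gas phase.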